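At the reactant end of the path, before any bond has started to change, two partners are present: `CO[Si:4]C` and `CC[SiH3:8]`. In the first, Si4 carries two groups, a methyl group and a methoxy group, and holds no hydrogen. In the second, Si8 carries an ethyl group and three hydrogens, and one of these, H8, is the atom that the drawn reaction moves. The step is written in full as `CO[Si:4]C.CC[SiH3:8]>>CC[SiH2:8][Si@H:4](C)OC`. The step drawn here, read from left to right, is an insertion of a silylene into the Si-H bond of a hydrosilane. The silylene in this step bears a group bonded through oxygen on its silicon.

Read from the labels, the drawing concerns three bonds. Si4-Si8 forms and Si4-H8 forms, while Si8-H8 breaks. Two bonds thus form at Si4 and one breaks at Si8. In the drawn product, `CC[SiH2:8][Si@H:4](C)OC`, Si4 bears four different substituents: the methyl group, the methoxy group, the former H8 and Si8, which keeps its ethyl group and its other two hydrogens. The structure as drawn gives Si4 a defined configuration. The methoxy oxygen, the methyl carbon and the ethyl group take part in none of the three bond changes.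

What the drawing leaves open is the energy of the change and the place of the transition state, and for these the discussion turns to the calculation. The setting, unless another is named: electronic energy, B3LYP-D3(BJ)/def2-SVP, the gas phase, with a barrier measured from the complex of the two partners. By bond order is meant the Wiberg bond order in the IAO basis, by charge the IAO charge.

The atoms to look at along the path are Si4, Si8 and H8, and the three distances between them. Of the three pairs, Si8-H8 alone is a bond in the drawn partners. 1% into the stretch of the path in which the bonds change, the electronic energy at B3LYP-D3(BJ)/def2-SVP in the gas phase stands at 0.8 kcal/mol above the complex of the two partners; Si4-Si8 is 3.27 Å long (bond order 0.09), Si4-H8 is 2.33 Å long (0.08), Si8-H8 is 1.50 Å long (0.87).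

Where on the path does the transition state lie? The transition state is reached at 73% of the stretch of the path in which the bonds change. How high does it stand? The calculation finds a barrier that comes to 13.0 kcal/mol in electronic energy above the complex of the two partners at B3LYP-D3(BJ)/def2-SVP in the gas phase. Beside it stands a barrier that comes to 12.1 kcal/mol in electronic energy above the complex of the two partners at ωB97M-V/def2-TZVP//B3LYP-D3(BJ)/def2-SVP in the gas phase. The path has a single stage.

How far have Si4-Si8, Si4-H8 and Si8-H8 come in bond order at the transition state? At the transition state the three forming and breaking bonds stand, on average, at 60% of their change in bond order; under 40% counts as early and over 60% as late, so it is central; the per cent of the stretch measures something else, the place on the way.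

The same three bonds, between Si4, Si8 and H8, are the ones to read once more. 76% into the stretch of the path in which the bonds change, the electronic energy at B3LYP-D3(BJ)/def2-SVP in the gas phase stands at 13.0 kcal/mol above the complex of the two partners; Si4-Si8 is 2.41 Å long (bond order 0.70), Si4-H8 is 1.75 Å long (0.54), Si8-H8 is 1.73 Å long (0.37). The point at 76% of that stretch is not the path's end: its energy stands 49.0 kcal/mol above the minimum at the product end of the path. The step has a reaction energy of -36.0 kcal/mol in electronic energy between the minima at the two ends of the path at B3LYP-D3(BJ)/def2-SVP in the gas phase.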